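Which bonds change when this sultine loses sulfur dioxide, `N#Cc1ccc([C@@H:9]2[CH:3]=[CH:4][CH2:6][S@:7](=O)[O:5]2)cc1>>N#Cc1ccc(/[CH:9]=[CH:3]\[CH:4]=[CH2:6])cc1.O=[S:7]=[O:5]`, and how does its barrier compare between two levels of calculation?

Two bonds have to break, C6-S7 and C9-O5, and the four bonds C6-C4, C3-C9, O5-S7 and C4-C3 change their order. The step drawn here, read from left to right, is a retro-hetero-Diels-Alder loss of sulfur dioxide from a sultine to a diene.

Take the reactant, `N#Cc1ccc([C@@H:9]2[CH:3]=[CH:4][CH2:6][S@:7](=O)[O:5]2)cc1`, piece by piece. It holds a six-membered ring, running C9, C3, C4, C6, S7, O5 and back to C9. Inside that ring the one double bond is C4-C3. C9 is a stereocentre: it bears one hydrogen, the ring oxygen O5, the ring carbon C3 and a benzene ring with a cyano group para to C9. C6 is a methylene group between C4 and S7. S7 is a stereocentre too: it bears C6, O5 and a second oxygen, drawn doubly bonded, and that oxygen stays on S7 throughout.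

Now the changes. Once C6-S7 and C9-O5 are broken, the ring is open and its atoms part into two molecules: the four-carbon chain C9, C3, C4, C6, and the sulfur unit. In the chain, C4-C3 drops to a single bond, while C3-C9 and C6-C4 each rise to a double bond. In the sulfur unit, O5-S7 rises to a double bond, giving `O=[S:7]=[O:5]`. The new diene, `[CH2:6]=[CH:4]/[CH:3]=[CH:9]\c1ccc(C#N)cc1`, ends in a methylene end at C6, and C9 bears its hydrogen and the cyano-substituted benzene ring, cis to C4 across C3-C9 as drawn. The stereocentres at C9 and S7 are gone.

The geometries come from B3LYP-D3(BJ)/def2-SVP; the barriers, electronic energies in the gas phase, count from the reactant at its lowest located minimum. This step's numbers are for its exo transition state. From B3LYP-D3(BJ)/def2-SVP to ωB97M-V/def2-TZVP this step's barrier goes from 21.3 kcal/mol to 27.7 kcal/mol: by +6.4 kcal/mol. In its class, 82 steps computed alike, the same change comes to +5.3 kcal/mol in the median and to between +3.5 kcal/mol and +8.0 kcal/mol in eight of ten: this step lies inside that span. The barrier at B3LYP-D3(BJ)/def2-SVP with the class's median added came within 2.7 kcal/mol of the barrier at ωB97M-V/def2-TZVP in eight of ten or more of these steps: allow for as much on a next step of the class. On this step itself 21.3 kcal/mol with the median added gives 26.6 kcal/mol, 1.1 kcal/mol from the 27.7 kcal/mol at ωB97M-V/def2-TZVP: within that allowance; without the median added the miss is 6.4 kcal/mol; this step is one of the 82 steps counted.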